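In `C/[N:1]=[NH+:2]\[CH-:5]C`, N1 carries a methyl group and is doubly bonded to N2. N2 bears a hydrogen and the formal positive charge, and its neighbour C5 bears a methyl group, a hydrogen and the formal negative charge. The second molecule, `O=[CH:7][NH2:9]`, has a carbonyl carbon, C7, which carries a hydrogen, the carbonyl oxygen and the amino nitrogen N9. The product `C[N:1]([NH2:9])[NH:2][CH:5](C)[CH:7]=O` is uncharged. In it, C5 holds its methyl group, N2 and a formyl group built on C7, while N1 holds its methyl group, N2 and an amino group built on N9.

Reading across the arrow, two bonds form and one breaks: C5-C7 forms, N1-N9 forms and N9-C7 breaks, all in the same step. The amino group thus passes from C7 to N1, and the rest of the second molecule ends up on C5 as the formyl group.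

The saddle point of this step and the minima on both sides were optimised at B3LYP-D3(BJ)/def2-SVP in the gas phase. Three other levels enter as single points on those geometries. What does each of them do to the barrier of this step? Does the shift run the same way at all three, and how large is it at each? Barriers are counted from the separated molecules; unless something else is named they are given in electronic energy, in the gas phase, at B3LYP-D3(BJ)/def2-SVP.

The first comparison keeps the basis set of the optimisation: going from B3LYP-D3(BJ)/def2-SVP to B3LYP/def2-SVP//B3LYP-D3(BJ)/def2-SVP, in electronic energy in the gas phase, raises the barrier, counted from the separated molecules, by 7.2 kcal/mol. Another functional and another basis set come in next: going from B3LYP-D3(BJ)/def2-SVP to M06-2X/def2-TZVP//B3LYP-D3(BJ)/def2-SVP, in electronic energy in the gas phase, raises the barrier, counted from the separated molecules, by 3.2 kcal/mol. A further functional on that same basis set is the last case: going from B3LYP-D3(BJ)/def2-SVP to ωB97M-V/def2-TZVP//B3LYP-D3(BJ)/def2-SVP, in electronic energy in the gas phase, raises the barrier, counted from the separated molecules, by 1.6 kcal/mol.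

How high, then, does the barrier stand at each of these levels? The barrier in electronic energy above the separated molecules in the gas phase, always with the saddle point and the minima on both sides as optimised at B3LYP-D3(BJ)/def2-SVP, comes to 39.3 kcal/mol at B3LYP-D3(BJ)/def2-SVP, 46.5 kcal/mol at B3LYP/def2-SVP, 42.6 kcal/mol at M06-2X/def2-TZVP and 41.0 kcal/mol at ωB97M-V/def2-TZVP.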